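`Br[C:9]#[N+:3][O-:2].c1cc([C:1]2=[CH:7]CCC2)co1`

What does "the barrier" of this step mean, and how many correct values can that word stand for?

The ring in which the bonds change has five atoms, C9, N3, O2, C7 and C1, in the reaction `Br[C:9]#[N+:3][O-:2].c1cc([C:1]2=[CH:7]CCC2)co1>>Br[C:9]1=[N:3][O:2][C@@H:7]2CCC[C@:1]12c1ccoc1`. C9, N3 and O2 belong to the bromine-bearing reactant `[O-:2][N+:3]#[C:9]Br`. C1 and C7 are the alkene carbons of `[CH:7]1=[C:1](c2ccoc2)CCC1`, and C1 carries the furan ring. Two bonds form, C9-C1 and O2-C7, while C1-C7 drops to a single bond and C9-N3 drops from a triple to a double bond. The new ring carries bromine on C9 and shares C1-C7 with the cyclopentane ring.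

The step drawn here, read from left to right, is a 1,3-dipolar cycloaddition of a nitrile oxide to an alkene.

How high does the saddle point stand above the starting molecules? How far does that height move from one kind of energy to the next, and what does the standard state do to it?

Unless something else is named, barriers are counted from the separated molecules and given in electronic energy, in the gas phase, at ωB97M-V/def2-TZVP//B3LYP-D3(BJ)/def2-SVP. The calculation gives a barrier of 9.3 kcal/mol at ωB97M-V/def2-TZVP//B3LYP-D3(BJ)/def2-SVP in the gas phase, in electronic energy, above the separated molecules.

Next in line comes zero-point energy, with a barrier of 9.8 kcal/mol at ωB97M-V/def2-TZVP//B3LYP-D3(BJ)/def2-SVP in the gas phase, in electronic energy with zero-point energy, above the separated molecules. Going from electronic energy to electronic energy with zero-point energy at B3LYP-D3(BJ)/def2-SVP in the gas phase moves the barrier, counted from the separated molecules, by 0.5 kcal/mol: the two values count as about the same. Enthalpy is the following kind, and there the step has a barrier of 9.0 kcal/mol at ωB97M-V/def2-TZVP//B3LYP-D3(BJ)/def2-SVP in the gas phase, in enthalpy, above the separated molecules. Going from electronic energy to enthalpy at B3LYP-D3(BJ)/def2-SVP in the gas phase moves the barrier, counted from the separated molecules, by 0.3 kcal/mol: the two values count as about the same.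

The quantity of activation that enters a rate expression is the difference between the saddle point and the starting molecules at a stated temperature and standard state.

That quantity is the free energy of activation, and in its harmonic form the step has a barrier of 22.2 kcal/mol at ωB97M-V/def2-TZVP//B3LYP-D3(BJ)/def2-SVP in the gas phase, in free energy (harmonic, 1 atm), above the separated molecules. Going from electronic energy to free energy (harmonic, 1 atm) at B3LYP-D3(BJ)/def2-SVP in the gas phase raises the barrier, counted from the separated molecules, by 12.9 kcal/mol. The low modes are the next item, and their treatment gives a barrier of 22.5 kcal/mol at ωB97M-V/def2-TZVP//B3LYP-D3(BJ)/def2-SVP in the gas phase, in free energy (low modes after Grimme, 1 atm), above the separated molecules. Going from electronic energy to free energy (low modes after Grimme, 1 atm) at B3LYP-D3(BJ)/def2-SVP in the gas phase raises the barrier, counted from the separated molecules, by 13.2 kcal/mol.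

The final item is the standard state. On the second standard state, the harmonic free energy gives a barrier of 20.3 kcal/mol at ωB97M-V/def2-TZVP//B3LYP-D3(BJ)/def2-SVP in the gas phase, in free energy (harmonic, 1 M), above the separated molecules. The low-mode treatment on that standard state gives a barrier of 20.6 kcal/mol at ωB97M-V/def2-TZVP//B3LYP-D3(BJ)/def2-SVP in the gas phase, in free energy (low modes after Grimme, 1 M), above the separated molecules. Going from electronic energy to free energy (low modes after Grimme, 1 M) at B3LYP-D3(BJ)/def2-SVP in the gas phase raises the barrier, counted from the separated molecules, by 11.3 kcal/mol.

Where does the step lead?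

The path has a -52.5 kcal/mol reaction energy at ωB97M-V/def2-TZVP//B3LYP-D3(BJ)/def2-SVP in the gas phase, in electronic energy, between the minima at the two ends of the path. It also has a -42.0 kcal/mol reaction energy at B3LYP-D3(BJ)/def2-SVP in the gas phase, in electronic energy, between the minima at the two ends of the path.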